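Which bonds have to be made and which broken, by their atom labels, in `O=c1o[cH:2][cH:6][cH:8][c:4]1Cl.c1coc([C:5]#[CH:9])n1>>O=C1O[C@H:2]2[CH:6]=[CH:8][C@:4]1(Cl)[CH:9]=[C:5]2c1ncco1`? As drawn, from left to right, this step is a Diels-Alder reaction of a 2-pyrone with an alkyne. Two bonds form, C4-C9 and C2-C5. Nothing has to be broken. What are the two molecules? The one on the left is a six-membered ring of five carbons and one oxygen, with a carbonyl group beside that oxygen. Walk along it from the ring oxygen and you meet C2, C6, C8 and C4, and C4 closes back onto the carbonyl carbon. The other molecule carries an oxazole, a five-membered ring with one oxygen and one nitrogen. The ring carbon between those two atoms holds the alkyne through C5, and C9 is the alkyne's end, with one hydrogen on it. What sits at the reacting atoms of the ring? C2 carries a hydrogen and the ring oxygen, and C4 carries the chlorine and the carbonyl carbon. You join C5, with the oxazole on it, to C2, and C9 to the chlorine-bearing C4. How do the other bonds change? Draw the left-hand ring with alternating bonds, and C6-C2 and C4-C8 are its double bonds: each drops to a single bond. C8-C6 rises to a double bond. C9-C5, a triple bond, drops to a double bond. What do you end with? A product with C2 and C4 as bridgeheads, linked by three bridges of two atoms each: C6 and C8, C9 and C5, and the ring oxygen with the carbonyl carbon. A barrier is counted from the separated molecules; the level is B3LYP-D3(BJ)/def2-SVP throughout, and the kind of energy is electronic; every structure stays as optimised in the gas phase; a solvent model changes the energy alone. For this step a barrier of 13.4 kcal/mol in the gas phase stands beside one of 16.7 kcal/mol in a conductor-like polarizable continuum model of acetonitrile; the shift with the change of medium is +3.3 kcal/mol. In the class as counted, 389 steps, the shifts centre on a median of +1.3 kcal/mol, with eight of ten inside +0.4 kcal/mol to +2.2 kcal/mol; this step belongs to those counted and lies above that span. For a further step that belongs to this class, add 1.3 kcal/mol to the value in the gas phase, and the result estimates that step's barrier in the conductor-like model of acetonitrile; that estimate has a margin of 0.9 kcal/mol, the farthest that the span runs from its median; the margin is on the shift alone, not on how true the continuum model is; with 0.9 kcal/mol of margin on 1.3 kcal/mol, eight cases of ten share the sign of the shift, while its size runs from +0.4 kcal/mol to +2.2 kcal/mol. This step's barrier by the rule is 13.4 kcal/mol plus 1.3 kcal/mol, which is 14.7 kcal/mol, and the calculation in the conductor-like model of acetonitrile has 16.7 kcal/mol, and that leaves 2.0 kcal/mol, outside the margin; with nothing added the gap would be 3.3 kcal/mol.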